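`S(c1[c:7]([Cl:8])cc2c(nc(Cc3ccc(cc3)OCC)n2CC2CCOCC2)c1)CC.C[S-:5]`

One thing changes on our board: the group on the sulfur S5. We draw the methanethiolate member as `S(c1[c:7]([Cl:8])cc2c(nc(Cc3ccc(cc3)OCC)n2CC2CCOCC2)c1)CC.C[S-:5]>>C1OCCC(Cn2c3c(nc2Cc2ccc(OCC)cc2)cc([c:7]([S:5]C)c3)SCC)C1.[Cl-:8]` and the thiophenolate member as `O(CC)c1ccc(Cc2nc3c(c[c:7]([Cl:8])c(c3)SCC)n2CC2CCOCC2)cc1.c1(ccccc1)[S-:5]>>c1cc(ccc1OCC)Cc1n(c2c[c:7](c(cc2n1)SCC)[S:5]c1ccccc1)CC1CCOCC1.[Cl-:8]`. Let us read across the two drawings. The substrate is the same in both, with Cl8 on the ring carbon C7 and an ethyl group tied through sulfur to the neighbouring ring carbon. In the methanethiolate, S5 carries a methyl group; in the thiophenolate, S5 carries a phenyl ring. The changed group is bonded directly to S5, one of the reacting atoms, while C7 and Cl8 belong to the substrate, which we leave untouched. In both members C7-S5 forms and C7-Cl8 breaks, in the same step. Each step is an attack of an anion on an aromatic carbon that bears a halogen.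

So we have some open questions on the board. What does putting phenyl in place of methyl on S5 do to the barrier? What does it do to the two changing bonds at the saddle point? And what does it do to the energy of the whole step?

We need energies now, and for these we agree that gas-phase electronic energy is meant, measured from the complex of the two partners, if nothing else is said. Behind both energies and geometries stands a neural network potential named OrbMol v2. Taking the barrier, the calculation says that going from the thiophenolate member to the methanethiolate member lowers the barrier by 14.2 kcal/mol, from 39.1 kcal/mol to 24.9 kcal/mol. The barrier belongs to one starting conformer.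

Now we put the two transition states side by side and look at each in turn. The change sits on S5. The bond to ask about next is the one S5 makes to the ring, so how long is C7-S5 in each? In the optimised saddle points, C7-S5 at the transition state of the methanethiolate member, 2.29 Å, is longer than that bond at the transition state of the thiophenolate member, 2.03 Å.

Then we turn to the other bond at C7. How long is C7-Cl8 in each? Here we find that C7-Cl8 at the transition state of the thiophenolate member, 1.90 Å, is longer than that bond at the transition state of the methanethiolate member, 1.81 Å.

In each product, S5 sits on C7 and Cl8 has left as chloride. What energy does each partner give for the whole step? For the two reactions, the computed result is that the reaction energy between the two end minima, where the products stay together as one complex for the methanethiolate member, -36.3 kcal/mol, is lower than that for the thiophenolate member, -5.7 kcal/mol. The potential aims to copy ωB97M-V/def2-TZVPD. The energy of the saddle point was lowered by three tenths of a kcal/mol, to match DFT on like steps.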